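`CN(C)C(=O)[C:3]1=[C:6](C(F)(F)F)[CH2:9][N:7]=[N:1][CH2:2]1`

The reactant carries a dimethylamide group on C3 and a trifluoromethyl group on C6, and these two ring carbons are joined by a double bond: `CN(C)C(=O)[C:3]1=[C:6](C(F)(F)F)[CH2:9][N:7]=[N:1][CH2:2]1>>CN(C)C(=O)[C:3]([C:6](C(F)(F)F)=[CH2:9])=[CH2:2].[N:7]#[N:1]`. The step drawn here, read from left to right, is a retro-Diels-Alder loss of dinitrogen from a 3,6-dihydropyridazine to a diene. The six-membered ring of the reactant runs through C3, C6, C9, N7, N1 and C2 in that order. C9 and C2 are methylene carbons, each bearing two hydrogens: C9 stands between C6 and N7, and C2 stands between C3 and N1. N7 and N1 are joined to each other by a double bond and bear neither hydrogen nor any substituent. The carbonyl carbon of the dimethylamide group is bonded directly to C3, and the nitrogen of that group bears two methyl groups. The carbon of the trifluoromethyl group is bonded directly to C6 and bears three fluorine atoms. No atom in the drawn structure carries a formal charge. Two bonds break in this step: C9-N7 and C2-N1, one at each nitrogen of the ring. C9-C6 rises to a double bond, C3-C2 rises to a double bond, and C6-C3 drops to a single bond. N1-N7 rises to a triple bond. The products are two separate molecules: dinitrogen and an open-chain diene with C9 and C2 as its terminal methylene carbons, in which C3 bears the dimethylamide group and C6 the trifluoromethyl group. The geometries come from B3LYP-D3(BJ)/def2-SVP; the barriers, electronic energies in the gas phase, count from the reactant at its lowest located minimum. From B3LYP/def2-SVP to B3LYP-D3(BJ)/def2-SVP this step's barrier goes from 11.6 kcal/mol to 11.3 kcal/mol: by -0.3 kcal/mol. The class's own record, 326 steps computed alike: a median move of -0.2 kcal/mol, eight of ten from -0.8 kcal/mol to +0.4 kcal/mol: this step lies inside that span. A small median move, -0.2 kcal/mol: on a next step of this class computed alike allow for 0.6 kcal/mol around the barrier at B3LYP/def2-SVP with the median added: so near the sum came to the barrier at B3LYP-D3(BJ)/def2-SVP in eight of ten or more of these steps. On this step itself 11.6 kcal/mol with the median added gives 11.4 kcal/mol, 0.1 kcal/mol from the 11.3 kcal/mol at B3LYP-D3(BJ)/def2-SVP: within that allowance.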